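`CCCc1cc[c:4]([N:3]=[N+:6]=[N-:7])[n:9]c1`

How does this azide close up to the fused ring, and how high is the climb?

Let us start with the bonds. The one bond that has to be made is N9-N7, and in this step no bond has to be broken outright. Here is the reaction as drawn, with the reacting atoms labelled: `CCCc1cc[c:4]([N:3]=[N+:6]=[N-:7])[n:9]c1>>CCCc1cc[c:4]2[n:3][n:6][n:7][n:9]2c1`. The step drawn here, read from left to right, is an azide-tetrazole ring closure.

Read the left-hand side slowly. The ring has six members, one of them a nitrogen, and a propyl group stands on it. C4 carries a chain of three nitrogens, N3, N6 and N7, in that order, and N7 is the free end of that chain. The chain bears a formal plus charge on N6 and a formal minus charge on N7. N9 is the ring nitrogen bonded to C4. N7 is the free end of the chain and N9 is a neighbour of C4, so N9-N7 closes a ring.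

Now the right-hand side. The product has a new five-membered ring, made of four nitrogens and one carbon, and it shares one bond with the six-membered ring. The propyl group stands on the six-membered ring on both sides of the arrow, and none of the changing bonds touches it.

We need one convention for what comes next: the bond orders are of Wiberg's kind, in the IAO basis. In those terms the order of C4-N3 goes up and the order of N6-N7 goes down, and neither of these two is made or broken.

That leaves four questions. How high is the barrier? Where along the path does the transition state lie? In how many stages do the bonds change? And at what point is N9-N7 through the middle of its change?

One ground rule comes in here: energies are given in electronic energy at B3LYP-D3(BJ)/def2-SVP in the gas phase, unless something else is named, and a barrier is counted from the minimum at the reactant end of the path. We follow the stretch of the path in which the bonds change, and each place on it is given as a percentage of that stretch.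

The atoms to watch on the way up are N7 and N9, the two ends of the new bond. 27% into the stretch of the path in which the bonds change, the electronic energy at B3LYP-D3(BJ)/def2-SVP in the gas phase stands at 18.8 kcal/mol above the minimum at the reactant end of the path; N9-N7 is 2.20 Å long (bond order 0.24).

Stay with that pair and go on to the top of the climb. The calculation gives a barrier of 20.4 kcal/mol in electronic energy above the minimum at the reactant end of the path at B3LYP-D3(BJ)/def2-SVP in the gas phase. Beside it stands a barrier of 19.9 kcal/mol in electronic energy above the minimum at the reactant end of the path at ωB97M-V/def2-TZVP//B3LYP-D3(BJ)/def2-SVP in the gas phase.

Where on the stretch is that top? The transition state comes at 47% of the stretch of the path in which the bonds change. Judged by how far the bond changes have come, the transition state is early.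

And the number of stages? Along the path the bonds change in one stage.

Next, the new bond on its own terms. N9-N7 reaches half of its change at 60% of the stretch of the path in which the bonds change.

Now turn back to N7 and N9 at a point just across the top. 49% into the stretch of the path in which the bonds change, the electronic energy at B3LYP-D3(BJ)/def2-SVP in the gas phase stands at 20.3 kcal/mol above the minimum at the reactant end of the path; N9-N7 is 1.97 Å long (bond order 0.46). At 49% of that stretch the path is not yet at its end: the energy there lies 19.6 kcal/mol above the minimum at the product end of the path. The calculation arrives at a reaction energy in electronic energy between the minima at the two ends of the path at B3LYP-D3(BJ)/def2-SVP in the gas phase that comes to 0.7 kcal/mol. This step's reaction energy is better taken from ωB97M-V/def2-TZVP, which on the same geometries gives -5.2 kcal/mol. In electronic energy the step is therefore downhill, not uphill.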